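`[Rh+2:1]<-1<-2<-3<-4(<-[cH]5[cH]1[cH]2[cH-]4[cH]53)(<-[n:4]1c2CCCC(c2ccc1-c1[cH:3]ccs1)=O)[O:2]C(=[O:6])C(C)(C)C>>[Rh+2:1]<-1<-2<-3<-45(<-[n:4]6c(ccc7C(=O)CCCc67)-c6scc[c:3]65)(<-[O:2]=C([OH:6])C(C)(C)C)<-[cH]5[cH]4[cH-]3[cH]1[cH]52` Start at the far end of the ligand, at the ketone. Its carbon sits in a saturated ring, and that ring is fused onto a pyridine along the edge next to N4. On the other side of N4 the pyridine carries a thiophene, joined through the carbon beside the sulfur. The neighbouring thiophene carbon is C3, which still holds H3. Follow N4 inward and we land on Rh1. In the starting complex Rh1 carries cyclopentadienyl and pivalate. The pivalate has a tert-butyl group on its central carbon, which also carries O2 on the metal side and O6 on the outer side. Behind both geometries and energies stands OrbMol v2 (a neural network potential). Now for what moves. In the drawing Rh1-C3 and H3-O6 form while C3-H3 breaks. The drawing shows a metalation of an aromatic carbon by rhodium, with the proton passed to a bound carboxylate. The drawing stops there and leaves me with questions. How far does C3 sit from Rh1 before anything happens? What happens to Rh1-O2 while the pivalate takes up H3? Does H3 travel straight from C3 to O6, or bend on its way? What angle do N4 and C3 make at the metal? And what does the whole passage cost in energy, in each direction? Take them in order. At the start C3 is within reach of Rh1, a contact that is not drawn. At the transition state Rh1-C3 measures 2.18 Å; it is 2.46 Å before the step and 2.01 Å after the step. At the saddle point Rh1-O2 comes to 2.07 Å; it is 2.03 Å before the step and 2.13 Å after the step. Next comes the proton itself. Before the step C3-H3 is 1.08 Å, at the saddle point 1.28 Å, and H3-O6 runs from 1.36 Å in the transition structure to 0.98 Å after the step. The angle C3-H3-O6 is 171° at the saddle point. At the saddle point the angle N4-Rh1-C3 is 79°, after the step 79°, and the angle O2-Rh1-C3 measures 99° at the transition state. That settles the shape; on to the energies. OrbMol v2 imitates ωB97M-V/def2-TZVPD, and a small network taught at this level on like steps corrected its electronic energies. The complex holds a single positive charge, and the counterion was left out. The scale is gas-phase electronic energy, from the first minimum. From there the step has to cross an 8.1 kcal/mol barrier. One starting conformer underlies the barrier. The barrier counts from the form with a free carboxylate arm, not from the chelate. The step ends 10.7 kcal/mol below its start, and the profile also holds a barrier of 18.8 kcal/mol for the way back. Zero-point energy is left out of the electronic energies, while a hydrogen moves in this step. This is a single step of the cycle, from a complex treated as already formed.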